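In `FC(F)(F)[C:3](=[CH2:7])/[CH:6]=[CH:4]/CCC/[CH:1]=[CH:5]/C(F)(F)F>>FC(F)(F)[C:3]1=[CH:6][C@H:4]2CCC[C@@H:1]2[C@@H:5](C(F)(F)F)[CH2:7]1`, one trifluoromethyl group stands on C3 and a second on C5, while a chain of three methylene groups joins C4 to C1. The step drawn here, read from left to right, is an intramolecular Diels-Alder reaction. The reactant, `[CH2:7]=[C:3](/[CH:6]=[CH:4]/CCC/[CH:1]=[CH:5]/C(F)(F)F)C(F)(F)F`, is one open-chain molecule with three carbon-carbon double bonds. Two of them, C7-C3 and C6-C4, are conjugated through the single bond C3-C6 and make up the diene, with the terminal methylene carbon C7 at one end and C4 at the other. The third, C5-C1, is the dienophile, tied to the diene by the chain. Both C6-C4 and C5-C1 are drawn trans, each with its two carbon substituents on opposite sides of the double bond. The product, `FC(F)(F)[C:3]1=[CH:6][C@H:4]2CCC[C@@H:1]2[C@@H:5](C(F)(F)F)[CH2:7]1`, is one bicyclic molecule: a six-membered ring of C3, C6, C4, C1, C5 and C7, fused to a five-membered ring made of C4, C1 and the three methylene carbons of the chain. The two rings share the new bond between C4 and C1. C7-C5 forms between the methylene end of the diene and the carbon bearing the second trifluoromethyl group. C4-C1 forms between the two carbons that carry the chain. C7-C3 drops to a single bond, C6-C4 drops to a single bond, and C5-C1 drops to a single bond. C3-C6 rises to a double bond, and the trifluoromethyl group on C3 stands on an alkene carbon of the six-membered ring. The one on C5 stands on a saturated ring carbon. C4, C1 and C5 are stereocentres in the product, each drawn with a defined configuration. Geometries, harmonic frequencies and energies are all computed at B3LYP-D3(BJ)/def2-SVP in the gas phase; throughout this class one molecule becomes another; both reaction energies are differences between the reactant and the product, each at its lowest located minimum, product side less reactant side. In electronic energy the reaction energy is -37.2 kcal/mol, with zero-point energy -33.6 kcal/mol: this step's correction comes to +3.6 kcal/mol. Zero-point energy is what vibrations hold even at absolute zero; as many molecules leave as entered, and what changes is how stiff the vibrations are. Taking every class together, over 14,077 computed steps in which one molecule becomes another, none larger than 26 non-hydrogen atoms, the middle one of the corrections is 0.0 kcal/mol; four in five stay between -0.9 kcal/mol and +1.8 kcal/mol; without a class to go by, the estimate is the electronic reaction energy itself, give or take 1.8 kcal/mol. Among 360 counted steps of this class the median correction is +4.1 kcal/mol; +3.6 kcal/mol to +4.6 kcal/mol holds four in five; this step lies at the lower end of that range. Knowing the class sharpens the estimate: add 4.1 kcal/mol to the electronic reaction energy of a further step to reach the one with zero-point energy, margin 0.5 kcal/mol (how far that range reaches from its median); the two margins come from how far the corrections scatter; the error of the level itself is in neither. Here the rule by the count of molecules leaves -37.2 kcal/mol as it stands, and the calculation gives -33.6 kcal/mol: a gap of 3.6 kcal/mol, outside that rule's margin of 1.8 kcal/mol. With the class's median instead, -37.2 kcal/mol plus 4.1 kcal/mol makes -33.1 kcal/mol, 0.5 kcal/mol away from the computed -33.6 kcal/mol, inside the class's margin of 0.5 kcal/mol; of the two the class's rule lands nearer.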